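The bonds to make and the bonds to give up, called by their atom labels, can all be read off this drawing: `C[CH:4]=[N+:7]=[N-:9].COC[C:2](C)=[S:3]>>COC[C@:2]1(C)[N:9]=[N:7][C@@H:4](C)[S:3]1`. The step drawn here, read from left to right, is a 1,3-dipolar cycloaddition of a diazo compound to a thiocarbonyl group. The left side holds two molecules. One of them, `C[CH:4]=[N+:7]=[N-:9]`, is a chain of C4, N7 and N9, with the formal plus charge on N7 and the formal minus charge on N9. C4 carries one hydrogen and a methyl group. The other, `COC[C:2](C)=[S:3]`, has a carbon-sulfur double bond between C2 and S3, and C2 carries a methyl group and a methoxymethyl group. The right side holds one molecule, `COC[C@:2]1(C)[N:9]=[N:7][C@@H:4](C)[S:3]1`. Two new bonds lead to it. C4-S3 forms, joining the carbon end of the chain to sulfur. N9-C2 forms, joining the terminal nitrogen of the chain to the thiocarbonyl carbon. C4-N7 drops to a single bond. S3-C2 drops to a single bond. The ring that closes has five atoms: S3, C2, N9, N7 and C4. Every atom of both molecules is present in the product, and the formal charges on N7 and N9 are gone from its drawing. C2 and C4 are each double-bonded on the left and have four single bonds on the right, and both are stereocentres as drawn. A single level serves throughout, B3LYP-D3(BJ)/def2-SVP in the gas phase, for geometries and harmonic frequencies too; both reaction energies are differences between the separate, relaxed molecules of the two sides, product side less reactant side; throughout this class two molecules become one; free energies are for ideal gases at 298.15 K, each species at 1 atm. In electronic energy the reaction energy is -34.3 kcal/mol, in free energy -16.1 kcal/mol: this step's correction comes to +18.2 kcal/mol. +15.4 kcal/mol is the entropy term by itself: two freely moving molecules have become one, which trades translation and rotation for vibration; the rest of the correction, +2.8 kcal/mol, is zero-point energy and thermal enthalpy. Leaving the class aside and counting all 22,021 computed steps in which two molecules become one, none larger than 28 non-hydrogen atoms, the corrections have their median at +18.1 kcal/mol; +16.1 kcal/mol to +19.7 kcal/mol holds four in five; for a step whose class is not counted, that gives: electronic reaction energy plus 18.1 kcal/mol, margin 2.0 kcal/mol. That margin comes from the classes counted, most of them cycloadditions, and does not hold for every class: many steps that join two molecules add only about 15 kcal/mol. In this class by itself 71 steps are counted: a median correction of +17.6 kcal/mol, with four in five from +16.5 kcal/mol to +18.5 kcal/mol; the step told here stands inside that range. The finer rule puts the reaction energy in free energy of a further step of the class at its electronic reaction energy plus 17.6 kcal/mol, margin 1.1 kcal/mol (how far that range reaches from its median); the two margins come from how far the corrections scatter; the error of the level itself is in neither. Worked on this step, the rule by the count of molecules gives -16.2 kcal/mol; computed: -16.1 kcal/mol; 0.1 kcal/mol apart, inside the count's margin of 2.0 kcal/mol. With the class's median instead, -34.3 kcal/mol plus 17.6 kcal/mol makes -16.7 kcal/mol, 0.6 kcal/mol away from the computed -16.1 kcal/mol, inside the class's margin of 1.1 kcal/mol; here the coarser rule comes nearer.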